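`CO[C:1]1=[CH:7][CH2:5][CH:4]=[C:3](C)[CH2:11]1>>CO[c:1]1[cH:7][cH:5][cH:4][c:3](C)[cH:11]1.[H][H]`

`CC[C:1]1=[CH:7][CH2:5][CH:4]=[C:3](C)[CH2:11]1>>CC[c:1]1[cH:7][cH:5][cH:4][c:3](C)[cH:11]1.[H][H]`

As drawn, from left to right, either reaction is a loss of dihydrogen from a cyclohexa-1,4-diene to an arene.

The single change between the two structures is the group on C1: a methoxy group in the methoxy member, an ethyl group in the ethyl member. Each reactant is a six-membered carbon ring with one double bond between C1 and C7, a second between C3 and C4, and a methyl group on C3; C5 and C11 are the ring's two methylene carbons. In both reactions the H5-H11 bond forms, and the H5-C5 and C11-H11 bonds break. C1 itself carries neither of the departing hydrogens. It is bonded directly to C11, and C7 stands between it and C5. The methyl group stands on the other ring neighbour of C11. The products are dihydrogen and an arene that keeps both substituents: `COc1cccc(C)c1` from the methoxy member, `CCc1cccc(C)c1` from the ethyl member.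

The zero of both barriers is the reactant at its lowest located minimum; at 1.0 kcal/mol or less a gap counts as too close to call; every barrier below is computed at B3LYP-D3(BJ)/def2-SVP in the gas phase; each structure is optimised at B3LYP-D3(BJ)/def2-SVP, and the harmonic frequencies are computed on it at the same level; zero-point-corrected means that the zero-point energy of the harmonic vibrations is added to the electronic energy.

In electronic energy one finds a barrier of 49.2 kcal/mol for the methoxy member and of 46.8 kcal/mol for the ethyl member, a gap of 2.4 kcal/mol with the ethyl member as the lower.

The barriers in the zero-point-corrected energy are 44.5 kcal/mol for the methoxy member and 42.2 kcal/mol for the ethyl member; between the two lies a gap of 2.3 kcal/mol, the ethyl member being the lower.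

Going from electronic energy to the zero-point-corrected energy, the barrier of the methoxy member moves by -4.7 kcal/mol, that of the ethyl member by -4.6 kcal/mol; taken as the ethyl member's barrier less the methoxy member's, the gap is -2.4 kcal/mol in electronic energy and -2.3 kcal/mol in the zero-point-corrected energy, a move of 0.1 kcal/mol.

For the 107 pairs counted in this class, which 71 reactions make up, the same change of the kind of energy moves a barrier by 4.7 kcal/mol in the median and a pair's gap by 0.1 kcal/mol, sizes without sign; eight of ten gaps move by 0.2 kcal/mol or less; among the 45 pairs with a called gap in electronic energy the order is the same in the zero-point-corrected energy for 44, the other way round for none and too close to call for 1; the count takes in this pair too.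

For a further pair of this class, the gap in the zero-point-corrected energy is estimated as the gap in electronic energy, plus or minus 0.2 kcal/mol in eight cases of ten; the barriers themselves move at least twice as far: 4.7 kcal/mol in the median against 0.1 kcal/mol; what is counted is what the change of the kind of energy does to a pair's gap, not the error of the harmonic treatment.

For this pair the gap's move is 0.1 kcal/mol: within the 0.2 kcal/mol that covers eight cases of ten; the ethyl member has the lower barrier in electronic energy and in the zero-point-corrected energy alike: the order holds.

How often such an estimate holds was counted on some computed cases of the class; for further cases it may hold less often.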